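`Cl[C:8]1=[CH:13][CH:3]=[CH:2][CH2:12][CH2:9]1.C[C:11]#[C:10]C`

Chlorine sits on C8, directly next to C9. C9 is one of the two ring methylene carbons; the other, C12, is bonded to C9 and to C2. Each alkyne carbon, C10 and C11, carries one methyl group. The reaction as drawn: `Cl[C:8]1=[CH:13][CH:3]=[CH:2][CH2:12][CH2:9]1.C[C:11]#[C:10]C>>Cl[c:8]1[cH:13][cH:3][cH:2][cH:12][cH:9]1.C/[CH:11]=[CH:10]\C`. The step drawn here, read from left to right, is a transfer of two hydrogens from a cyclohexadiene to an alkyne, drawn as one step. Keep the labels straight here: the ring is six-membered, with its double bonds at C8-C13 and C3-C2 in the drawing, joined through C13-C3. Of the two hydrogens on C9, H9 is the one that leaves, and of the two on C12, H12 is the one that leaves, which means C9-H9 and C12-H12 break. H9 goes to C10 and H12 goes to C11, where H9-C10 and H12-C11 form, one new bond on each alkyne carbon. C11-C10 drops from a triple to a double bond. What is new in the products: a benzene ring with chlorine on C8 and one hydrogen on each of the other five carbons, and a cis alkene whose C10 and C11 each bear one methyl and one hydrogen. Electronic energies in the gas phase, barriers from the separated molecules; both levels on geometries from B3LYP-D3(BJ)/def2-SVP. Between M06-2X/def2-TZVP and ωB97M-V/def2-TZVP this step's barrier moves by -0.3 kcal/mol: from 36.4 kcal/mol to 36.1 kcal/mol. In its class 46 steps are computed alike, median move 0.0 kcal/mol; eight of ten are found in the span from -0.4 kcal/mol to +0.6 kcal/mol: this step lies inside that span. The class's median move, 0.0 kcal/mol, is slight, and the allowance is what counts; for a next step computed alike expect the barrier at ωB97M-V/def2-TZVP within 0.6 kcal/mol of its barrier at M06-2X/def2-TZVP plus the class's median: for eight of ten or more of the counted steps the allowance was enough. Left as it stands, this step's 36.4 kcal/mol at M06-2X/def2-TZVP lies 0.3 kcal/mol from its barrier at ωB97M-V/def2-TZVP; the sum comes to 36.4 kcal/mol with the median, 0.3 kcal/mol away: within the allowance. The 46 steps counted include this step.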